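`COC(=O)C[C:2]1=[CH:4][CH2:7][S:9](=O)(=O)[C:3]1(C)C`

The reactant has a ring of five atoms, one of them sulfur. S9 carries two oxygens and is bonded to C3 and C7. C3 bears two methyl groups and stands next to C2. C2 holds a methylene group that leads on to a methyl ester, and it is joined by the ring's double bond to C4. C4 has one hydrogen and is bonded to C7, a ring methylene group.

The reaction as drawn is `COC(=O)C[C:2]1=[CH:4][CH2:7][S:9](=O)(=O)[C:3]1(C)C>>COC(=O)C[C:2]([CH:4]=[CH2:7])=[C:3](C)C.O=[S:9]=O`.

On the right, S9 has left the carbon chain with both of its oxygens. C7-S9 breaks and C3-S9 breaks. In the drawing, C7-C4 rises to a double bond, C2-C3 rises to a double bond, and C4-C2 drops to a single bond. The ester side chain stays on C2, and the methyl groups stay on C3.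

The step drawn here, read from left to right, is a cheletropic loss of sulfur dioxide from a 3-sulfolene to a diene.

One saddle point lies between these structures, and its height can be quoted in several ways. How high is it, from which starting point, and with which level and medium?

Unless something else is named, barriers are counted from the reactant at its lowest located minimum and given in electronic energy, in the gas phase, at ωB97M-V/def2-TZVP//B3LYP-D3(BJ)/def2-SVP. For the departure of sulfur dioxide from this ring, the calculation arrives at a 35.5 kcal/mol barrier in electronic energy above the reactant at its lowest located minimum at ωB97M-V/def2-TZVP//B3LYP-D3(BJ)/def2-SVP in the gas phase.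

Does another starting point exist? One molecule enters this step, so there are no two partners to count from. The minimum at the reactant end of the path is a starting point of its own. From there, the same saddle point has a 35.3 kcal/mol barrier in electronic energy above the minimum at the reactant end of the path at ωB97M-V/def2-TZVP//B3LYP-D3(BJ)/def2-SVP in the gas phase.

What happens when the geometries stay and the level of the energy changes? Across the levels, the barrier in electronic energy above the reactant at its lowest located minimum in the gas phase, always with the saddle point and the minima on both sides as optimised at B3LYP-D3(BJ)/def2-SVP, comes to 20.2 kcal/mol at B3LYP-D3(BJ)/def2-SVP, 23.3 kcal/mol at B3LYP-D3(BJ)/6-31G(d), 33.8 kcal/mol at PBE0-D3(BJ)/def2-TZVP, 36.1 kcal/mol at ωB97X-D/def2-TZVP and 35.5 kcal/mol at ωB97M-V/def2-TZVP.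

How does each of these compare with the level of the geometry itself? Taken one by one, from B3LYP-D3(BJ)/def2-SVP to B3LYP-D3(BJ)/6-31G(d)//B3LYP-D3(BJ)/def2-SVP the barrier, counted from the reactant at its lowest located minimum, rises by 3.1 kcal/mol; both barriers are in electronic energy in the gas phase. Next comes the hybrid with the triple-zeta basis: from B3LYP-D3(BJ)/def2-SVP to PBE0-D3(BJ)/def2-TZVP//B3LYP-D3(BJ)/def2-SVP the barrier, counted from the reactant at its lowest located minimum, rises by 13.6 kcal/mol; both barriers are in electronic energy in the gas phase. The third comparison reads in the same way: from B3LYP-D3(BJ)/def2-SVP to ωB97X-D/def2-TZVP//B3LYP-D3(BJ)/def2-SVP the barrier, counted from the reactant at its lowest located minimum, rises by 15.9 kcal/mol; both barriers are in electronic energy in the gas phase.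

Does a continuum around the molecule alter the count? With one solvent, the barrier, counted from the reactant at its lowest located minimum, rises by 2.4 kcal/mol on the way from the gas phase into a conductor-like polarizable continuum model of acetonitrile, at B3LYP-D3(BJ)/def2-SVP, in electronic energy, and the barrier, counted from the reactant at its lowest located minimum, rises by 2.4 kcal/mol on the way from the gas phase into the SMD (solvation model based on density) continuum model of acetonitrile, at B3LYP-D3(BJ)/def2-SVP, in electronic energy. With the other solvent, the barrier, counted from the reactant at its lowest located minimum, rises by 1.5 kcal/mol on the way from the gas phase into a conductor-like polarizable continuum model of toluene, at B3LYP-D3(BJ)/def2-SVP, in electronic energy, and the barrier, counted from the reactant at its lowest located minimum, rises by 1.5 kcal/mol on the way from the gas phase into the SMD (solvation model based on density) continuum model of toluene, at B3LYP-D3(BJ)/def2-SVP, in electronic energy.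

Where does the step lead, once the diene `C=CC(CC(=O)OC)=C(C)C` and `O=S=O` stand apart on the right?

The path has a reaction energy of 1.0 kcal/mol in electronic energy between the minima at the two ends of the path at B3LYP-D3(BJ)/def2-SVP in the gas phase.

The step shows a reaction energy of 15.2 kcal/mol in electronic energy between the minima at the two ends of the path at ωB97M-V/def2-TZVP//B3LYP-D3(BJ)/def2-SVP in the gas phase.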